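`COC(=O)C[N+:5](=[CH2:3])[O-:8].CO/[CH:1]=[CH:6]/C`

I start with the structures. C3 is a bare methylene end, and it sits on N5. N5 also carries O8 and a methylene that leads to the methyl ester group. In the other molecule, C1 carries a methoxy group and C6 carries a methyl group. Now I write the step out: `COC(=O)C[N+:5](=[CH2:3])[O-:8].CO/[CH:1]=[CH:6]/C>>COC(=O)C[N:5]1[CH2:3][C@@H:1](OC)[C@H:6](C)[O:8]1`. The step drawn here, read from left to right, is a 1,3-dipolar cycloaddition of a nitrone to an alkene.

I read the bonds. C3-C1 is a new bond. O8-C6 is a new bond. C3-N5 drops to a single bond. C1-C6 drops to a single bond. The product has a ring of five atoms: N5, C3, C1, C6 and O8. The ester arm stays on N5, outside the ring. C1 keeps the methoxy group and C6 keeps the methyl group.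

At the saddle point, the reacting atoms form a ring of five atoms, and the shape is exo. Endo and exo go by the alkene's methyl group here, and not by its ether group. Next I pin down the geometry. The saddle point and the minima on both sides were optimised at B3LYP-D3(BJ)/def2-SVP. Every other level here is a single point on those geometries.

So I have open questions. Which way does the barrier shift at each other level, and by how much? How high is the barrier at each level? The setting, unless another is named: electronic energy, B3LYP-D3(BJ)/def2-SVP, the gas phase, with a barrier measured from the separated molecules.

I take B3LYP-D3(BJ)/def2-TZVP next. Going from B3LYP-D3(BJ)/def2-SVP to B3LYP-D3(BJ)/def2-TZVP//B3LYP-D3(BJ)/def2-SVP, in electronic energy in the gas phase, raises the barrier, counted from the separated molecules, by 6.7 kcal/mol. Now the other name, M06-2X/6-311+G(d,p). Going from B3LYP-D3(BJ)/def2-SVP to M06-2X/6-311+G(d,p)//B3LYP-D3(BJ)/def2-SVP, in electronic energy in the gas phase, raises the barrier, counted from the separated molecules, by 5.6 kcal/mol.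

With the shifts settled, I turn to the barriers themselves. I start where the geometries were found: the calculation gives a barrier of 6.6 kcal/mol at B3LYP-D3(BJ)/def2-SVP in the gas phase, in electronic energy, above the separated molecules. Next in order stands a barrier of 13.3 kcal/mol at B3LYP-D3(BJ)/def2-TZVP//B3LYP-D3(BJ)/def2-SVP in the gas phase, in electronic energy, above the separated molecules. Then I write down a barrier of 12.2 kcal/mol at M06-2X/6-311+G(d,p)//B3LYP-D3(BJ)/def2-SVP in the gas phase, in electronic energy, above the separated molecules.

Now the two ends of the step, in the same order of levels. What is the reaction energy at each? For the optimisation level I note a -33.1 kcal/mol reaction energy at B3LYP-D3(BJ)/def2-SVP in the gas phase, in electronic energy, between the separate, relaxed molecules of the two sides. The second level returns a -24.6 kcal/mol reaction energy at B3LYP-D3(BJ)/def2-TZVP//B3LYP-D3(BJ)/def2-SVP in the gas phase, in electronic energy, between the separate, relaxed molecules of the two sides. The third level closes my list with a -37.0 kcal/mol reaction energy at M06-2X/6-311+G(d,p)//B3LYP-D3(BJ)/def2-SVP in the gas phase, in electronic energy, between the separate, relaxed molecules of the two sides.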